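Study note, one cycloaddition with one group swapped on the alkyne. Both reactions share the same molecule, `C/[N+:4]([CH2-:9])=[CH:7]\[C:8](C)=O`. As drawn, N4 carries a methyl group and the positive charge, C9 is a bare methylene end with the negative charge, and C7 bears one hydrogen and the acetyl group through C8. The alkyne in the 3-pyridyl member is `c1cncc([C:1]#[CH:6])c1`: C6 has only a hydrogen, and the ring sits directly on C1. The other member, `FC(F)(F)[C:1]#[CH:6]`, has the trifluoromethyl group on C1 and nothing else changed. The reaction as drawn for the first is `C/[N+:4]([CH2-:9])=[CH:7]\[C:8](C)=O.c1cncc([C:1]#[CH:6])c1>>C[N:4]1[CH2:9][CH:6]=[C:1](c2cccnc2)[C@@H:7]1[C:8](C)=O`. Two bonds form, C7-C1 and C9-C6, the triple bond C1-C6 ends as a double bond, and the double bond N4-C7 ends as a single bond. The product `CC(=O)[C@H]1C(c2cccnc2)=CCN1C` is a five-membered ring. The varied group therefore stands on an atom that takes on a new bond, not further off.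

The forecaster reasoned that both groups would pull electron density out of the alkyne and lower its accepting orbital. It expected the trifluoromethyl group to pull harder through its inductive effect. It took the 3-pyridyl group to withdraw more weakly and mainly through conjugation, but was probably mistaken on the second point: with its nitrogen meta to the alkyne, the ring withdraws mainly by induction. The forecaster concluded that the trifluoromethyl member would have the lower barrier, and it expected the pyridyl conjugation to keep the gap from opening wide.

Barriers are counted from the separated molecules; unless something else is named they are given in electronic energy, in the gas phase, at ωB97M-V/def2-TZVP//B3LYP-D3(BJ)/def2-SVP. On the order of the two members: the blind forecast that the trifluoromethyl member would have the lower barrier holds: the barrier in electronic energy above the separated molecules at ωB97M-V/def2-TZVP//B3LYP-D3(BJ)/def2-SVP in the gas phase for the trifluoromethyl member, -0.8 kcal/mol, is lower than that for the 3-pyridyl member, 2.3 kcal/mol. The blind forecast of 2.0 kcal/mol for the gap by which the trifluoromethyl member would lie below the other, both barriers taken in electronic energy above the separated molecules at ωB97M-V/def2-TZVP//B3LYP-D3(BJ)/def2-SVP in the gas phase, came out 1.1 kcal/mol too small, which counts as a hit. Put as one number from the calculation, the barrier in electronic energy above the separated molecules at ωB97M-V/def2-TZVP//B3LYP-D3(BJ)/def2-SVP in the gas phase of the 3-pyridyl member lies 3.1 kcal/mol above that of the trifluoromethyl member.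

Now the two transition states, one bond at a time. The bond orders are of Wiberg's kind, in the IAO basis, at B3LYP-D3(BJ)/def2-SVP. The varied group stands on C1. The bond to ask about next is C7-C1. C7-C1 at the transition state of the trifluoromethyl member, 2.58 Å, is shorter than that bond at the transition state of the 3-pyridyl member, 2.74 Å. In bond order, the share of its change in bond order that C7-C1 has made at the transition state of the trifluoromethyl member, 15%, and that at the transition state of the 3-pyridyl member, 13%, are about the same.

Then the other new bond, C9-C6, at the alkyne carbon that holds the hydrogen. C9-C6 at the transition state of the 3-pyridyl member, 2.23 Å, is shorter than that bond at the transition state of the trifluoromethyl member, 2.41 Å, and the share of its change in bond order that C9-C6 has made at the transition state of the 3-pyridyl member, 29%, is larger than that at the transition state of the trifluoromethyl member, 19%.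

Now each member on its own. C9-C6 at the transition state of the 3-pyridyl member, 2.23 Å, is shorter than C7-C1, 2.74 Å, and C9-C6 is further along than C7-C1 at the transition state of the 3-pyridyl member. C7-C1 at the transition state of the trifluoromethyl member, 2.58 Å, is longer than C9-C6, 2.41 Å. For position along the path, the transition state is early in both members.

At the product end of the step, the reaction energy in electronic energy between the separate, relaxed molecules of the two sides at ωB97M-V/def2-TZVP//B3LYP-D3(BJ)/def2-SVP in the gas phase for the 3-pyridyl member, -76.2 kcal/mol, is higher than that for the trifluoromethyl member, -81.9 kcal/mol.

Does the C7-C1 distance at the transition state go along with the barrier here?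

In this pair the lower barrier in electronic energy above the separated molecules at ωB97M-V/def2-TZVP//B3LYP-D3(BJ)/def2-SVP in the gas phase goes with the shorter C7-C1 distance at the transition state.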